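Bonds to make and to break, read off the drawing `COc1ccc([N@@H+:8](C)[BH3-:5])cc1.O=[C:9]=[O:7]>>COc1ccc([N:8](C)[BH2:5])cc1.O=[CH:9][OH:7]`: H8-O7 and H5-C9 form, H8-N8 and B5-H5 break. The step drawn here, read from left to right, is a transfer of two hydrogens from an amine borane to carbon dioxide. On the left, H5 is bonded to boron B5 and H8 to nitrogen N8. On the right, the former H5 is bonded to carbon C9 and H8 to oxygen O7, and C9-O7 drops to a single bond.

When someone hands me a saddle point like this one, I ask plain questions. How high is it? Which of the figures quoted for it is the barrier? How far apart do the kinds of energy stand? Where does the step end up?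

I need a convention before I read any figure: the level is ωB97M-V/def2-TZVP//B3LYP-D3(BJ)/def2-SVP in the gas phase, the energies are given in electronic energy and a barrier is counted from the separated molecules, unless something else is named. The bare electronic energy gives the step a barrier of 22.7 kcal/mol at ωB97M-V/def2-TZVP//B3LYP-D3(BJ)/def2-SVP in the gas phase, in electronic energy, above the separated molecules.

Now I walk through the other kinds of energy, one at a time, for the same saddle point. With zero-point energy, the step carries a barrier of 20.7 kcal/mol at ωB97M-V/def2-TZVP//B3LYP-D3(BJ)/def2-SVP in the gas phase, in electronic energy with zero-point energy, above the separated molecules. As a shift, at B3LYP-D3(BJ)/def2-SVP in the gas phase, electronic energy with zero-point energy in place of electronic energy lowers the barrier, counted from the separated molecules, by 2.0 kcal/mol. Enthalpy is next, with a barrier of 20.2 kcal/mol at ωB97M-V/def2-TZVP//B3LYP-D3(BJ)/def2-SVP in the gas phase, in enthalpy, above the separated molecules.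

Free energy is the kind I meet next, and the step now shows a barrier of 30.8 kcal/mol at ωB97M-V/def2-TZVP//B3LYP-D3(BJ)/def2-SVP in the gas phase, in free energy (harmonic, 1 atm), above the separated molecules. As a shift, at B3LYP-D3(BJ)/def2-SVP in the gas phase, free energy (harmonic, 1 atm) in place of electronic energy raises the barrier, counted from the separated molecules, by 8.1 kcal/mol. Treating the low modes after Grimme, the same saddle point carries a barrier of 31.3 kcal/mol at ωB97M-V/def2-TZVP//B3LYP-D3(BJ)/def2-SVP in the gas phase, in free energy (low modes after Grimme, 1 atm), above the separated molecules.

One choice remains, the standard state. The standard state of a free energy for dissolved molecules is the fixed concentration at which every species is taken to stand when that free energy is counted. On that footing, the harmonic treatment gives a barrier of 28.9 kcal/mol at ωB97M-V/def2-TZVP//B3LYP-D3(BJ)/def2-SVP in the gas phase, in free energy (harmonic, 1 M), above the separated molecules. The treatment after Grimme gives a barrier of 29.5 kcal/mol at ωB97M-V/def2-TZVP//B3LYP-D3(BJ)/def2-SVP in the gas phase, in free energy (low modes after Grimme, 1 M), above the separated molecules.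

That leaves the end of the step. The step has a 2.7 kcal/mol reaction energy at ωB97M-V/def2-TZVP//B3LYP-D3(BJ)/def2-SVP in the gas phase, in electronic energy, between the minima at the two ends of the path. The path also shows a 2.0 kcal/mol reaction energy at B3LYP-D3(BJ)/def2-SVP in the gas phase, in electronic energy, between the minima at the two ends of the path.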